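Notes on this one, reading the drawing. The ylide `CC[C:8]#[N+:3][CH2-:5]` carries an ethyl group on C8 and two hydrogens on C5, its methylene end, with N3 between those two carbons. The alkyne `C[C:7]#[C:1]c1ccccc1F` carries a methyl group on C7 and an ortho-fluorophenyl group on C1. The product side is a single molecule, `CC[C:8]1=[N:3][CH2:5][C:7](C)=[C:1]1c1ccccc1F`. The step drawn here, read from left to right, is a 1,3-dipolar cycloaddition of a nitrile ylide to an alkyne.

Charges as drawn: the ylide has a formal plus on N3 and a formal minus on C5. The alkyne has no formal charges, and the product has none either. Two bonds form, each joining one end of the ylide to one end of the alkyne. C8-C1 links the ethyl-bearing carbon to the aryl-bearing carbon. C5-C7 links the methylene end to the methyl-bearing carbon. The drawing shows no bond broken outright; two triple bonds become double bonds instead. C1-C7, the triple bond of the alkyne, is a double bond on the product side. The carbon-nitrogen triple bond of the ylide is a double bond there too, which makes the product a cyclic imine. The product holds a five-membered ring of four carbons and one nitrogen.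

Both reaction energies are taken between the separate, relaxed molecules of the two sides, the reactant side's energy being taken off the product side's; throughout this class two molecules become one; everything here is at B3LYP-D3(BJ)/def2-SVP in the gas phase, the geometries and harmonic frequencies too. This step's reaction energy is -91.3 kcal/mol in electronic energy and -86.0 kcal/mol with zero-point energy: a correction of +5.3 kcal/mol. The correction is a change in zero-point energy, the energy that every vibration keeps even at absolute zero: where two molecules join, part of their translation and rotation turns into new vibrations, which add to the product side's zero-point energy. Over all 22,029 computed steps in which two molecules become one, whatever their class, none larger than 28 non-hydrogen atoms, the correction has a median of +4.5 kcal/mol, and four in five lie between +3.4 kcal/mol and +5.6 kcal/mol; for a similar step of a class not counted here: add 4.5 kcal/mol to its electronic reaction energy; margin 1.1 kcal/mol. That margin comes from the classes counted, most of them cycloadditions, and holds less often outside them. Among 296 counted steps of this class the median correction is +5.7 kcal/mol; +5.4 kcal/mol to +6.4 kcal/mol holds four in five; this step's own correction lies under that range. For a further step of the class: add 5.7 kcal/mol to its electronic reaction energy to obtain the one with zero-point energy; margin 0.7 kcal/mol, as far as that range reaches from the median; a margin here is on the correction alone, not on the reaction energy's own accuracy. Worked on this step, the rule by the count of molecules gives -86.8 kcal/mol; computed: -86.0 kcal/mol; 0.8 kcal/mol apart, inside the count's margin of 1.1 kcal/mol. Worked with the class's median, -91.3 kcal/mol plus 5.7 kcal/mol comes to -85.6 kcal/mol, 0.4 kcal/mol from the computed -86.0 kcal/mol, inside the class's margin of 0.7 kcal/mol; the nearer estimate is the class's; since the class's margin is the longer side of the class's range, a step beyond the end nearer the median can still lie inside that margin.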